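Which bonds change in the step `C1CC1[CH2:4][OH:5].C[CH:3]=[O:7]>>C1CC1[CH:4]=[O:5].C[CH2:3][OH:7]`, and how high is its barrier? C4 of the alcohol `[OH:5][CH2:4]C1CC1` carries the hydroxyl group, made up of O5 and H5, along with H4 and one further hydrogen, and it is bonded directly to a carbon of a cyclopropane ring. C3 of the aldehyde `C[CH:3]=[O:7]` carries a methyl group and one hydrogen, and it is double-bonded to O7. The step drawn here, read from left to right, is an uncatalysed transfer of two hydrogens from an alcohol to a carbonyl group. H4 passes from C4 to C3: the H4-C4 bond breaks and the H4-C3 bond forms. H5 passes from O5 to O7: the O5-H5 bond breaks and the H5-O7 bond forms. C4-O5 rises to a double bond in the aldehyde `O=CC1CC1`, and C3-O7 drops to a single bond in the alcohol `CCO`. Each barrier stands above the separated molecules; the barriers told here are electronic energies, all at B3LYP-D3(BJ)/def2-SVP; nothing was optimised in a solvent model: the gas-phase geometries are kept, and the energy in such a model is computed on them as they are. This step has a barrier of 20.2 kcal/mol in the gas phase and one of 21.7 kcal/mol in a conductor-like polarizable continuum model of acetonitrile: a change of +1.5 kcal/mol. Looking at all 249 counted steps of this class, the same change of medium shifts the barrier by +2.4 kcal/mol in the median, and by +1.7 kcal/mol to +3.0 kcal/mol in eight of ten; this step, itself counted, lies below that span. Should a further step of the class come up, the estimate of the barrier in the conductor-like model of acetonitrile is the value in the gas phase plus 2.4 kcal/mol, in most cases within 0.7 kcal/mol, the span's greatest distance from the median; the margin is as wide as the shift scatters in the class and says nothing of a model's accuracy. For the step at hand, 20.2 kcal/mol plus 2.4 kcal/mol gives 22.6 kcal/mol; computed in the conductor-like model of acetonitrile, the barrier is 21.7 kcal/mol; the gap, 0.9 kcal/mol, lies outside the margin; with nothing added the gap would be 1.5 kcal/mol.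

How often such an estimate holds was counted on some computed cases of the class; for further cases it may hold less often.

B3LYP-D3(BJ)/def2-SVP puts this step's gas-phase barrier too low: on the same geometries ωB97M-V/def2-TZVP gives 28.9 kcal/mol.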